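`C[C:6](=[CH:8]/N)/[C:7](N)=[CH:9]\C`

Four carbons make up the ring in which the bonds change: C6, C8, C7 and C9, and at the saddle point these reacting atoms form a ring of four. The starting material is the open chain `C/C=C(N)\C(C)=C/N`, written with labels as `C[C:6](=[CH:8]/N)/[C:7](N)=[CH:9]\C`. C6 and C7 are joined by the central single bond. C6 carries a methyl group and is doubly bonded to C8, the carbon that bears an amino group. C7 carries the other amino group and is doubly bonded to C9, whose substituent is a methyl group.

The product is `C[C@@:6]12[C@@H:8](N)[C@:7]1(N)[C@@H:9]2C`. Reading one drawing against the other, two bonds form, and each of them runs crosswise. C7-C8 is a new bond, and C6-C9 is a new bond as well. C6-C8 drops to a single bond, and C7-C9 drops to a single bond too. The central link between C6 and C7 stays in place, so the product is a pair of three-membered rings sharing that link as their common edge.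

For somebody who plans a synthesis, the questions are plain ones. How high is the climb from the open chain to this saddle point? How far does the answer depend on the level that is named next to it? What part does the dispersion term play in the number?

A word on conventions comes before any energy: what follows is electronic energy at B3LYP-D3(BJ)/def2-SVP in the gas phase wherever nothing else is named, with each barrier counted from the minimum at the reactant end of the path. The geometries come from B3LYP-D3(BJ)/def2-SVP, and the other levels are single points on them.

Going through the levels by name, with the saddle point and the minima on both sides kept as optimised at B3LYP-D3(BJ)/def2-SVP, the barrier in electronic energy above the minimum at the reactant end of the path in the gas phase comes to 77.1 kcal/mol at B3LYP-D3(BJ)/def2-SVP, 77.2 kcal/mol at B3LYP/def2-SVP and 76.1 kcal/mol at M06-2X/def2-TZVP.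

For the energy change across the whole step, the geometry's own level has a reaction energy in electronic energy between the minima at the two ends of the path at B3LYP-D3(BJ)/def2-SVP in the gas phase that comes to 33.0 kcal/mol. Next in the order of names stands a reaction energy in electronic energy between the minima at the two ends of the path at B3LYP/def2-SVP//B3LYP-D3(BJ)/def2-SVP in the gas phase that comes to 32.1 kcal/mol. The remaining level yields a reaction energy in electronic energy between the minima at the two ends of the path at M06-2X/def2-TZVP//B3LYP-D3(BJ)/def2-SVP in the gas phase that comes to 26.4 kcal/mol.

That leaves the question about dispersion: at B3LYP-D3(BJ)/def2-SVP, in electronic energy, the D3(BJ) dispersion term moves the barrier, counted from the minimum at the reactant end of the path, by 0.0 kcal/mol, which counts as about the same.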